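A: On seeing the structures, the forecaster thought of a four-centre shift. The reactant is `C=[CH:2][NH:5][CH2:6][NH:1]C=O`, and the products are `C=N` and `C=CNC=O`.

B: Which bonds change, read off the drawing?

A: N1-C2 forms. N5-C2 breaks and C6-N1 breaks. The four atoms N1, C2, N5 and C6 make up a ring at the transition state. In the reactant C6 and N5 share a single bond, and in the product they share a double bond.

B: How did the forecaster get from there to a barrier?

A: The forecaster reasoned that a ring of four atoms would align its orbitals poorly. It reasoned that N1 would be a weak nucleophile because its lone pair should be spread into the formyl group. The forecaster judged that C2 would be a poor site for attack. All of that should push the barrier up, in the forecaster's view.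

B: And anything on the other side of the scale?

A: The forecaster thought the lone pair on N5 would support the charge that develops at C6, and that this should ease the loss of the bond between C6 and N1. It expected a barrier that was high yet tempered by that help.

B: What of the geometry?

A: The forecaster expected the two bonds to C2 to be stretched to a like degree, and it expected the forming one to be slightly the longer. The forecaster assumed that the two sides would be roughly balanced in energy, so the transition state should be central.

B: Then the calculated saddle point. What are the distances in the ring?

A: The calculation gives lengths of 1.57 Å for N1-C2 and 1.73 Å for N5-C2 and 1.64 Å for C6-N1 at the transition state.

B: How far has each bond changed?

A: A word on definitions: charges are IAO charges and bond orders are Wiberg bond orders in the IAO basis, at B3LYP-D3(BJ)/def2-SVP on the data set's geometries. On the forming bond: N1-C2 stands at 74% of its change in bond order at the transition state. On the two breaking bonds: N5-C2 stands at 44% of its change in bond order, and C6-N1 stands at 23% of its change in bond order. Over the ring, the three forming and breaking bonds have made 47% of their change in bond order on average.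

B: Now the energies. By what convention?

A: The convention is this: unless something else is named, an energy here is an electronic energy at B3LYP-D3/TZVP in the gas phase, and a barrier is counted from the reactant as the data set optimised it on its own. The RGD1 data set gives the energies, at B3LYP-D3/TZVP; ours, on the set's geometries, are the bond orders and charges, at B3LYP-D3(BJ)/def2-SVP; the set assigned the saddle point to this reaction with a trained classifier, and it reports no path followed from it at a DFT level.

B: How high is the climb?

A: The calculation gives a barrier in electronic energy at B3LYP-D3/TZVP in the gas phase (above the reactant as the data set optimised it on its own) that comes to 95.5 kcal/mol.

B: And the two sides against each other?

A: The calculation gives a reaction energy in electronic energy at B3LYP-D3/TZVP in the gas phase (between the molecules of the two sides, each as the data set optimised it on its own) that comes to 21.5 kcal/mol. For the back reaction it gives a 74.0 kcal/mol reverse barrier in electronic energy at B3LYP-D3/TZVP in the gas phase (above the separate products, each as the data set optimised it on its own). At this level, the step to the separate products is more uphill than the rough balance that the forecaster assumed.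

B: Item by item, then. The forming bond?

A: On N1-C2: the blind forecast of 2.05 Å for N1-C2 at the transition state is 0.48 Å longer than the calculated value.

B: The bond from C2 to the departing nitrogen?

A: On N5-C2: the forecast of 1.95 Å for N5-C2 is 0.22 Å longer than the calculated value.

B: The position of the transition state?

A: On its position: the blind forecast that the transition state would be central holds: the saddle point is central.

B: And the barrier?

A: On the barrier: the blind forecast of 46.0 kcal/mol for the barrier in electronic energy at B3LYP-D3/TZVP in the gas phase (above the reactant as the data set optimised it on its own) lies 49.5 kcal/mol under the calculated value.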